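Student: How do I get from these two drawings to a barrier and a reaction energy?

Here is the problem as it is set. Given the step `C=C(C)[NH:3][C:6]1(C)[N:5]=[CH:4]1>>C=C(C)[NH:3][CH:4]1[N:5]=[C:6]1C`, what are the barrier above the reactant and the reaction energy?

The saddle point and the energies are the RGD1 data set's: electronic energies at B3LYP-D3/TZVP in the gas phase, each side as the set optimised it. The set assigned the saddle point to this reaction with a trained classifier and reports no path followed from it at a DFT level. Bond orders (Wiberg, IAO basis) and IAO charges are ours, at B3LYP-D3(BJ)/def2-SVP on the set's geometries.

Read the drawings side by side. In the reactant the amino nitrogen N3 is bonded to C6, the ring carbon that also carries a methyl group, and C4 is the ring carbon drawn with a double bond to N5. In the product N3 is bonded to C4, and the double bond is drawn between C6 and N5. Between the two pictures N3-C4 forms and C6-N3 breaks. The reacting atoms N3, C4 and C6 make a ring of three atoms at the transition state.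

Where does N3 stand at the saddle point? The forecaster pictured N3 bridging the two ring carbons with a partial bond to each. It reasoned that the methyl group on the imine carbon should make the product slightly more stable, so the breaking bond should be a little shorter than the forming one. The calculation gives 2.11 Å for N3-C4 and 2.14 Å for C6-N3 at the transition state. On the forming bond: the forecast of 2.05 Å for N3-C4 is 0.06 Å shorter than the calculated value and counts as a hit. On the breaking bond: the forecast of 1.95 Å for C6-N3 is 0.19 Å shorter than the calculated value. The bond orders speak to the same question: at the transition state, N3-C4 is less advanced than C6-N3.

How high is the climb? The forecaster reasoned that nitrogen gives up its lone pair reluctantly (mistaken as a general rule, since an amino nitrogen is usually a good lone-pair donor) and that a three-centre arrangement on a small ring should be costly. It thought that lost enamine conjugation should add to the cost, while the closeness of the two carbons should ease the bridging. The calculation gives a barrier above the reactant that comes to 59.1 kcal/mol. On the barrier: the blind forecast of 40.0 kcal/mol for the barrier lies 19.1 kcal/mol under the calculated value.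

For the balance of the two sides the calculation gives a reaction energy of -6.4 kcal/mol. For the way back it gives a reverse barrier above the product that comes to 65.6 kcal/mol.

In short: a barrier of 59.1 kcal/mol above the reactant at B3LYP-D3/TZVP; a reaction energy of -6.4 kcal/mol at B3LYP-D3/TZVP.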